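Student: When this sulfine meets this alkene, which bonds change, and how high is the climb on the way?

Tutor: Let us take it slowly, and start at the reactant end of the path, with nothing in front of us but the structures. The reaction as drawn is `C/[CH:7]=[S+:1]/[O-:2].CC(C)C(=O)[CH:3]=[CH2:8]>>CC(C)C(=O)[C@H:3]1[C@H:7](C)[S:1][O:2][CH2:8]1`. As drawn, from left to right, this step is a 1,3-dipolar cycloaddition of a sulfine (a thiocarbonyl oxide) to an alkene.

Look at the left side. In `C/[CH:7]=[S+:1]/[O-:2]`, C7 carries a methyl group and a hydrogen and is doubly bonded to S1. S1 bears the formal positive charge and is joined to O2, which bears the formal negative charge. The chain C7, S1, O2 therefore has two ends, C7 and O2. In `[CH2:8]=[CH:3]C(=O)C(C)C`, C3 and C8 are joined by a double bond. C3 stands next to the ketone carbonyl, which also carries the isopropyl group, and C8 is the methylene end.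

Now read the right side. C7-C3 is a new bond and O2-C8 is a new bond, so two bonds form. C7-S1 drops to a single bond, and C3-C8 drops to a single bond. Walk around the drawn ring with me: from C3 to C7, from C7 to S1, from S1 to O2, from O2 to C8, and from C8 back to C3. That makes a ring of five atoms. C7 still carries its methyl group, and C3 still carries the ketone group. Every atom on the left stands again on the right.

The structures leave three things open. Where along the path does the transition state lie? How high does it stand? And do C7-C3 and O2-C8 change together or one after the other?

We need two conventions for the numbers. Barriers are counted from the complex of the two partners; unless something else is named they are given in electronic energy, in the gas phase, at B3LYP-D3(BJ)/def2-SVP. Alongside that, the bond orders are of Wiberg's kind, in the IAO basis.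

Now put your finger on the two atom pairs that the new bonds join in the drawn ring, C7 with C3 and O2 with C8. 2% into the stretch of the path in which the bonds change, the electronic energy at B3LYP-D3(BJ)/def2-SVP in the gas phase stands at 4.2 kcal/mol above the complex of the two partners; C7-C3 is 2.86 Å long (bond order 0.04), O2-C8 is 2.55 Å long (0.07).

Keep those same two pairs in view and move on to the top of the climb. Where is that top? The transition state comes at 50% of the stretch of the path in which the bonds change. The path followed here is the exo one, with the ketone carbonyl s-trans to the reacting C3-C8 double bond, and at its transition state the reacting atoms form a ring of five atoms. How high is it? The climb comes out as a 14.0 kcal/mol barrier in electronic energy above the complex of the two partners at B3LYP-D3(BJ)/def2-SVP in the gas phase. Beside it stands a 21.9 kcal/mol barrier in electronic energy above the complex of the two partners at ωB97M-V/def2-TZVP//B3LYP-D3(BJ)/def2-SVP in the gas phase. And how far have the bonds come at that top? Judged by how far the bond changes have come, the transition state is early.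

Now take up the open question on the two new bonds. Do they change together or one after the other? Along the path the bonds change in one stage. For each new bond by itself, C7-C3 is half changed at 62% of the stretch of the path in which the bonds change, and O2-C8 is half changed at 54% of that stretch.

Beyond the transition state, turn back to the same two atom pairs and to the energy of the molecule there. At this next stop, 75% into the stretch of the path in which the bonds change, the electronic energy at B3LYP-D3(BJ)/def2-SVP in the gas phase stands at 1.6 kcal/mol above the complex of the two partners; C7-C3 is 2.06 Å long (bond order 0.66), O2-C8 is 1.66 Å long (0.80). The point at 75% of that stretch is not the path's end: its energy stands 33.0 kcal/mol above the minimum at the product end of the path. The step as a whole carries a reaction energy in electronic energy between the minima at the two ends of the path at B3LYP-D3(BJ)/def2-SVP in the gas phase that comes to -31.4 kcal/mol. Oxidised sulfur needs a larger basis than def2-SVP. B3LYP-D3(BJ)/def2-SVP puts this step's reaction energy too low: on the same geometries ωB97M-V/def2-TZVP gives -27.0 kcal/mol.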